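The bonds to make and to break are named by the atom labels of `O=[C:4]=[N:1][C@H:2](O)[CH:7]=O>>O=[C:4]1[N:1]([CH:7]=O)[C@H:2]1O`. Sorted by what happens to the bonds, this step stands with steps that start from one molecule, from a public data set, recomputed alike, in which likewise a carbon-carbon bond forms, a carbon-nitrogen bond forms, a carbon-carbon bond breaks and a carbon-nitrogen double bond becomes a single bond. Of a structure only the changing bonds, and which of them have an atom in common, decide on membership; 10 non-hydrogen atoms is the largest member's size. The starting molecule is an isocyanate on a short chain. C4 is the isocyanate carbon, doubly bonded to its oxygen and to N1. N1 is bonded to C2, which is drawn as a stereocentre and carries a hydrogen, a hydroxyl group and the formyl carbon C7. Four atoms carry all the change: N1, C2, C4 and C7. C2-C4 forms, joining the isocyanate carbon to the carbon next to nitrogen. C7-N1 forms, and C2-C7 breaks, which passes the formyl group from C2 to N1. N1-C4 drops to a single bond. At the saddle point the reacting atoms form a ring of four atoms. The product holds a new three-membered ring of N1, C2 and C4. N1 now bears the formyl group and both ring carbons, C4 is a ring carbonyl carbon bonded to C2 and N1, and C2 bears the hydroxyl group, its hydrogen, N1 and C4. Geometries from B3LYP-D3(BJ)/def2-SVP; on them electronic energies in the gas phase, barriers from the minimum at the reactant end of the path. The barrier of this step: 79.0 kcal/mol at B3LYP/def2-SVP; 78.7 kcal/mol at B3LYP-D3(BJ)/def2-SVP; the move, -0.3 kcal/mol. Eight of ten of the 101 steps of its class computed alike show a move between -1.7 kcal/mol and 0.0 kcal/mol, with a median of -0.6 kcal/mol: this step lies inside that span. The class moves by -0.6 kcal/mol in the median, by less than its allowance; on a single step the median may help or not; the barrier at B3LYP-D3(BJ)/def2-SVP of a next step computed alike is estimated by its barrier at B3LYP/def2-SVP with the class's median added, give or take 1.1 kcal/mol: it held in eight of ten or more of these steps. This step's own barriers, 79.0 kcal/mol at B3LYP/def2-SVP and 78.7 kcal/mol at B3LYP-D3(BJ)/def2-SVP, differ by 0.3 kcal/mol; with the median added the sum reads 78.4 kcal/mol and misses by 0.3 kcal/mol: within the allowance. The 101 steps counted include this step.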